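`CO[c:1]1[cH:7][cH:8]o[cH:9]1.O=C[CH:5]=[CH2:6]`

Six atoms make up the ring in which everything changes at the saddle point: C1, C7, C8, C6, C5 and C9. Four of them come from the methoxy-substituted furan `CO[c:1]1[cH:7][cH:8]o[cH:9]1`, and C5 and C6 come from the aldehyde-bearing alkene `O=C[CH:5]=[CH2:6]`. The whole step, for my own reference, is `CO[c:1]1[cH:7][cH:8]o[cH:9]1.O=C[CH:5]=[CH2:6]>>CO[C:1]1=[CH:7][C@@H:8]2O[C@H:9]1[C@H:5](C=O)[CH2:6]2`.

Reading the bonds off the drawings. C8-C6 forms and C9-C5 forms, and these two new bonds tie the alkene carbons to the two furan carbons that flank the ring oxygen. C7-C1 rises to a double bond. C8-C7 drops to a single bond, C1-C9 drops to a single bond, and C6-C5 drops to a single bond. The methoxy group stays on C1 and the aldehyde group stays on C5. The product `CO[C:1]1=[CH:7][C@H:8]2[CH2:6][C@@H:5](C=O)[C@@H:9]1O2` is bicyclic, with the old furan oxygen as a bridge between C8 and C9. The shape of the transition state is endo, with the aldehyde's carbonyl group s-cis to the reacting C6-C5 double bond.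

All stationary points were optimised at B3LYP-D3(BJ)/def2-SVP in the gas phase; the other two levels are single points on those geometries. Note to self on conventions: energies are given in electronic energy at B3LYP-D3(BJ)/def2-SVP in the gas phase, unless something else is named, and a barrier is counted from the separated molecules.

Questions to keep in mind while reading on. How high is the barrier at the level of the geometries? What does each of the other two levels do to that number, and by how much? How much energy does the step set free at each level?

Shifts come ahead of the absolute values. Taking the levels one at a time, going from B3LYP-D3(BJ)/def2-SVP to M06-2X/def2-TZVP//B3LYP-D3(BJ)/def2-SVP, in electronic energy in the gas phase, raises the barrier, counted from the separated molecules, by 5.5 kcal/mol. For the other single-point level, going from B3LYP-D3(BJ)/def2-SVP to PBE0-D3(BJ)/def2-TZVP//B3LYP-D3(BJ)/def2-SVP, in electronic energy in the gas phase, moves the barrier, counted from the separated molecules, by 0.8 kcal/mol, which counts as about the same.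

Now the absolute values, in that order of levels: the barrier in electronic energy above the separated molecules in the gas phase, always with the saddle point and the minima on both sides as optimised at B3LYP-D3(BJ)/def2-SVP, comes to 7.6 kcal/mol at B3LYP-D3(BJ)/def2-SVP, 13.1 kcal/mol at M06-2X/def2-TZVP and 8.4 kcal/mol at PBE0-D3(BJ)/def2-TZVP.

Reaction energies get their own paragraph. With the geometries' own level the calculation gives a reaction energy in electronic energy between the separate, relaxed molecules of the two sides at B3LYP-D3(BJ)/def2-SVP in the gas phase that comes to -14.9 kcal/mol. The next level yields a reaction energy in electronic energy between the separate, relaxed molecules of the two sides at M06-2X/def2-TZVP//B3LYP-D3(BJ)/def2-SVP in the gas phase that comes to -15.7 kcal/mol. For the remaining level I have a reaction energy in electronic energy between the separate, relaxed molecules of the two sides at PBE0-D3(BJ)/def2-TZVP//B3LYP-D3(BJ)/def2-SVP in the gas phase that comes to -20.1 kcal/mol.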